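A: The drawn reaction is `C1[C@@H](C[C@H](O)[C@H]1CO)n1c(=O)[nH]c(=O)c([C:2]#[CH:4])c1.C(c1ccc(F)cc1)[N:7]=[N+:5]=[N-:8]>>Fc1ccc(cc1)C[n:7]1[c:2]([cH:4][n:8][n:5]1)-c1c(=O)[nH]c(n(c1)[C@@H]1C[C@@H]([C@@H](CO)C1)O)=O`.

B: What can be read off the structures?

A: The substrate carries a terminal alkyne, with C2 triple-bonded to C4. C2 sits on a six-membered ring that holds two carbonyl groups. The fluorobenzyl azide has a chain of three nitrogens: N7 on the methylene carbon, N5 in the middle and N8 at the end. The new bonds are C4-N8 and C2-N7. The product holds a new five-membered ring with three nitrogens in a row.

B: What kind of step is that?

A: In kind, the step is a cycloaddition of an azide to a terminal alkyne that gives the 1,5-triazole.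

B: What would somebody expect from the structures?

A: The forecaster saw the drawings, the bonds that change, the method and what was asked, but no number. The forecaster reasoned that the barrier would come mainly from distortion. A linear azide and a linear alkyne would both have to bend before orbital overlap paid back. The forecaster expected the ring on C2 to lower the barrier only slightly, through mild polarisation. It judged the fluorobenzyl group electronically remote. The forecaster thought that placing the two substituents next to each other would cost a little. It also expected that contacts between the two reactants would be partly lost at the transition state, raising the barrier.

B: And the two forming bonds?

A: The forecaster reasoned that C2-N7 would be the longer of them, since it would join the two substituted centres. The forecaster argued that C4-N8 would be the shorter, since it would join the terminal carbon to the terminal nitrogen.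

B: What stands behind the numbers we can set against that?

A: The source of both energies and geometries is the neural network potential OrbMol v2. The potential imitates ωB97M-V/def2-TZVPD. A small network trained on like steps at the potential's target DFT level corrected both geometries and energies. The measure is gas-phase electronic energy, from the complex of both partners.

B: How large is the barrier?

A: The calculation arrives at a 28.1 kcal/mol barrier. The blind forecast of 24.0 kcal/mol for the barrier lies 4.1 kcal/mol under the calculated value. The start is one located arrangement of the partners, in one conformer, which need not be the lowest.

B: And the energy of the whole step?

A: For the step as drawn there is an energy of reaction of -64.0 kcal/mol between the path's two minima.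

B: What do the two new bonds look like in the product?

A: The optimised product has C4-N8 at 1.35 Å at the product end of the path and a C2-N7 distance of 1.36 Å at the path's end.

B: Now the transition state.

A: Bond orders (Wiberg) and charges are from GFN2-xTB. The two new bonds show a C4-N8 bond order of 0.31 at the transition state and a C2-N7 bond order of 0.24. The alkyne and the azide show a C4-C2 bond order of 2.51 and an N5-N8 bond order of 2.09.

B: And the distances there, one bond at a time?

A: The saddle point has a C4-N8 distance of 2.10 Å at the transition state. The forecast of 2.03 Å for C4-N8 is 0.07 Å shorter than the calculated value.

B: The other one?

A: Across the second new bond the structure shows a C2-N7 separation of 2.17 Å in the transition state. The guess of 2.17 Å for C2-N7 is exactly the calculated value. A hydrogen bond that is not drawn joins a hydroxyl hydrogen of the substrate to N7 at the start.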